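How far has the ring closure come at the top of the barrier in this step? The step is `CC(=O)[C:9]#[N+:2][O-:3].CS(=O)(=O)[C:4]#[N:1]>>CC(=O)[c:9]1[n:2][o:3][c:4](S(C)(=O)=O)[n:1]1`. The step drawn here, read from left to right, is a 1,3-dipolar cycloaddition of a nitrile oxide to a cyano group. Partner A is `CC(=O)[C:9]#[N+:2][O-:3]`, which bears N2, O3 and C9, and partner B is `CS(=O)(=O)[C:4]#[N:1]`, which bears N1 and C4. C9 bears an acetyl group and C4 bears a methylsulfonyl group. The product is a ring of five atoms: C9, N2, O3, C4 and N1. Two bonds have to form, C9-N1 and O3-C4, and no bond breaks as drawn. The reactants show C9-N2 and N1-C4 as triple bonds, and the product holds both atom pairs inside the ring. How long are the new contacts at the saddle point, and how much bond order do they carry there? By bond order is meant the Wiberg bond order in the IAO basis, by charge the IAO charge, at B3LYP-D3(BJ)/def2-SVP.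

At the transition state the reacting atoms form a ring of five atoms, with lengths of 2.04 Å for C9-N1 and 2.24 Å for O3-C4 at the transition state. Closing the ring brings C9-N1 at 1.38 Å at the product end of the path and O3-C4 at 1.34 Å. Returning to the saddle point, the bond order of C9-N1 at the transition state, 0.32, is larger than that of O3-C4, 0.21. Of the bonds already present in the two partners, the optimised structure has an N2-O3 bond order of 1.40 at the transition state, a C9-N2 bond order of 2.08 and an N1-C4 bond order of 2.61. On average the two forming bonds stand at 22% of their change in bond order, and the two forming bonds show a synchronicity of 0.83 at the transition state. The transition state is early, and the path has a single stage.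

Which partner gives electrons on the way there? Partner A has given up 0.04 e of charge at the transition state, and partner B has taken up 0.04 e of charge at the transition state. Among the frontier orbitals, the gap from the HOMO of partner A to the LUMO of partner B at B3LYP-D3(BJ)/def2-SVP, 6.3 eV, is smaller than the gap from the HOMO of partner B to the LUMO of partner A at B3LYP-D3(BJ)/def2-SVP, 6.9 eV.

Energies come next. Unless something else is named, barriers are counted from the complex of the two partners and given in electronic energy, in the gas phase, at ωB97X-D/def2-TZVP//B3LYP-D3(BJ)/def2-SVP. What does it cost to bend each partner into its shape at the saddle point? The electronic distortion energy of partner B at B3LYP-D3(BJ)/def2-SVP in the gas phase, 3.1 kcal/mol, is smaller than that of partner A, 19.5 kcal/mol. Set beside these costs is an electronic interaction energy of -18.0 kcal/mol between the two distorted partners at the transition state at B3LYP-D3(BJ)/def2-SVP in the gas phase. How high is the barrier, then? The calculation arrives at a barrier of 18.3 kcal/mol at ωB97X-D/def2-TZVP//B3LYP-D3(BJ)/def2-SVP in the gas phase, in electronic energy, above the complex of the two partners. And where does the step end? The path finishes with a reaction energy of -49.7 kcal/mol at ωB97X-D/def2-TZVP//B3LYP-D3(BJ)/def2-SVP in the gas phase, in electronic energy, between the minima at the two ends of the path.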